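The bonds to be made and broken are read by their labels from `COC(OC)[C@@H:10]1[CH:8]=[CH:1][CH2:6][CH:11]=[CH:7]1>>COC(OC)[c:10]1[cH:8][cH:1][cH:6][cH:11][cH:7]1.[H][H]`. The step drawn here, read from left to right, is a loss of dihydrogen from a cyclohexa-1,4-diene to an arene. One bond forms, H10-H6, and two break, H10-C10 and C6-H6. The reactant is a six-membered carbon ring with two double bonds, C8-C1 and C11-C7, and two saturated ring carbons, C10 and C6, which stand opposite each other in the ring. Each saturated carbon is joined to both double bonds: C10 to C8 and C7, C6 to C1 and C11. C10 carries H10 and a side chain, a single carbon bearing one hydrogen and two methoxy groups, a dimethyl acetal. C6 is a methylene carbon, with H6 and a second hydrogen and no other group. C8, C1, C11 and C7 each bear one hydrogen. The two hydrogens that leave come one from each saturated carbon, H10 from C10 and H6 from C6, and they leave as one molecule of dihydrogen, the second product. The side chain has no bond on the list of changes and stands on C10 on both sides of the arrow. The ring bonds C10-C8, C10-C7, C1-C6 and C6-C11 are single as drawn in the reactant and gain double-bond character, while C8-C1 and C11-C7 lose double-bond character. New in the organic product is a benzene ring, in which C10 bears the side chain alone and C6 bears one hydrogen. Electronic energies in the gas phase, barriers from the reactant at its lowest located minimum; both levels on geometries from B3LYP-D3(BJ)/def2-SVP. From B3LYP-D3(BJ)/def2-SVP to ωB97M-V/def2-TZVP this step's barrier goes from 46.1 kcal/mol to 49.7 kcal/mol: by +3.6 kcal/mol. The class's own record, 73 steps computed alike: a median move of +3.6 kcal/mol, eight of ten from +3.2 kcal/mol to +4.0 kcal/mol: this step lies inside that span. What to allow for on a next step of this class computed alike: 0.4 kcal/mol around the barrier at B3LYP-D3(BJ)/def2-SVP with the class's median added, as in eight of ten or more of these steps. Tried on this step: 49.7 kcal/mol expected, 49.7 kcal/mol found at ωB97M-V/def2-TZVP: off by 0.0 kcal/mol, inside the allowance.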